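Read from the structures as drawn, `CC(C)(C)[C:6](=[CH2:9])[N-:3][N+:2]#[C:7]C>>CC(C)(C)[C:6]1=[N:3][N:2]=[C:7](C)[CH2:9]1` places a tert-butyl group on C6 and a methyl group on C7, while C9 is a methylene end with two hydrogens and no further substituent. The step drawn here, read from left to right, is a 1,5-electrocyclisation of an N-vinyl nitrile imine. In the reactant, C6 has three neighbours: the quaternary carbon of the tert-butyl group, C9, to which it is joined by a double bond, and N3. N3 bears the formal negative charge and is bonded to N2. N2 bears the formal positive charge and is joined by a triple bond to C7. C7 has two neighbours, N2 and the methyl carbon. The atoms C9, C6, N3, N2 and C7 thus make up an open chain of five, with the two charged nitrogens adjacent and the two carbon ends, C9 and C7, unbonded. One bond forms in this step: C7-C9, between those two ends. None of the bonds of the reactant is lost outright as drawn. C6-C9 drops to a single bond, N3-C6 rises to a double bond, and C7-N2 passes from a triple bond to a double bond. The link between N3 and N2 is drawn single on both sides. The product, `C[C:7]1=[N:2][N:3]=[C:6](C(C)(C)C)[CH2:9]1`, is a five-membered ring of three carbons and two nitrogens, with neither formal charge left. Its C9 now bears two ring carbons beside its two hydrogens. In this class one molecule passes through the saddle point; level, geometries and harmonic frequencies: B3LYP-D3(BJ)/def2-SVP, gas phase; both barriers count from the reactant at its lowest located minimum. Zero-point energy is what a molecule's vibrations keep at absolute zero; a barrier takes in its change from starting point to saddle point. 17.9 kcal/mol in electronic energy, 17.1 kcal/mol with zero-point energy: a correction of -0.8 kcal/mol. In the 99 reactions counted for this class the median correction is -0.7 kcal/mol, four in five from -0.8 kcal/mol to -0.5 kcal/mol. For a further reaction of the class: its electronic barrier less 0.7 kcal/mol, margin 0.2 kcal/mol: enough in at least four of five counted reactions. For this reaction the median correction gives 17.2 kcal/mol, the computed barrier 17.1 kcal/mol: a gap of 0.1 kcal/mol, inside the margin.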